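`COc1cccc([C:4](=[CH2:9])[CH2:7][O:1][C:5](OC)=[S:3])c1`

The bonds to account for are S3-C9 and O1-C7, in this drawing: `COc1cccc([C:4](=[CH2:9])[CH2:7][O:1][C:5](OC)=[S:3])c1>>COc1cccc([C:4]([CH2:9][S:3][C:5](OC)=[O:1])=[CH2:7])c1`.

As drawn, from left to right, this step is a [3,3] rearrangement of an O-allylic thiono compound to the S-allylic thiolo compound, drawn as one step.

The left side is one molecule, a thionocarbonate ester: C5 is a carbon double-bonded to the sulfur S3, and it bears a methoxy group and the oxygen O1. O1 is tied to the methylene carbon C7, and C7 to the alkene carbon C4, whose double bond runs out to the methylene end C9. C4 also carries a benzene ring with a methoxy group in the meta position. The right side is again one molecule, an isomer of the left side and a thiolocarbonate ester: C5 is now a carbonyl carbon with O1 as its oxygen, and S3 stands as the link from C5 to C9. The six atoms from S3 through C5, O1, C7 and C4 to C9 make an open chain on the left. S3-C9 is the new bond, and it joins the two ends of that chain. O1-C7 is lost, which cuts the chain at its middle bond. C5-O1 rises to a double bond, and S3-C5 drops to a single bond. C7-C4 rises to a double bond, and C4-C9 drops to a single bond.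

Everything here is at B3LYP-D3(BJ)/def2-SVP in the gas phase, the geometries and harmonic frequencies too; the class is one in which one molecule becomes another; a reaction energy here is the product side's energy less the reactant side's, taken between the reactant and the product, each at its lowest located minimum; 298.15 K, every species an ideal gas at 1 atm. A correction of +0.2 kcal/mol leads from this step's reaction energy of -16.5 kcal/mol in electronic energy to -16.3 kcal/mol in free energy. The entropy term alone comes to +0.7 kcal/mol: as many molecules leave as entered, and what changes is mostly vibration; beside the entropy term stands -0.5 kcal/mol of zero-point energy and thermal enthalpy. Taking every class together, over 14,077 computed steps in which one molecule becomes another, none larger than 26 non-hydrogen atoms, 0.0 kcal/mol is the median correction, and from -1.7 kcal/mol to +2.8 kcal/mol lie four in five; where no class is known, nothing is added to the electronic reaction energy; keep a margin of 2.8 kcal/mol. In this one class 344 steps are counted: median correction -1.0 kcal/mol, four fifths of them between -1.8 kcal/mol and -0.2 kcal/mol; this step lies over that range. On a further step of the class the estimate of the reaction energy in free energy is its electronic reaction energy less 1.0 kcal/mol, give or take 0.8 kcal/mol, that range's farthest reach from its median; both margins are on the correction between the two kinds of energy, neither on the level's own error. Here the rule by the count of molecules leaves -16.5 kcal/mol as it stands, and the calculation gives -16.3 kcal/mol: a gap of 0.2 kcal/mol, inside that rule's margin of 2.8 kcal/mol. The class's rule yields -16.5 kcal/mol less 1.0 kcal/mol, that is -17.5 kcal/mol, and leaves 1.2 kcal/mol to the computed -16.3 kcal/mol: outside the class's margin of 0.8 kcal/mol; of the two the rule by the count of molecules lands nearer.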